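The oxazol-2-yl member: `C1CC1[N+:3](=[CH2:6])[O-:8].c1coc([C:1]#[N:4])n1>>c1coc([C:1]2=[N:4][CH2:6][N:3](C3CC3)[O:8]2)n1`. The 3,5-difluorophenyl member: `C1CC1[N+:3](=[CH2:6])[O-:8].Fc1cc(F)cc([C:1]#[N:4])c1>>Fc1cc(F)cc([C:1]2=[N:4][CH2:6][N:3](C3CC3)[O:8]2)c1`.

Taken from left to right as drawn, the one reaction is a 1,3-dipolar cycloaddition of a nitrone to a cyano group and so is the other.

Both left-hand sides hold the same nitrone, in which N3 carries a cyclopropyl ring, a double bond to the methylene carbon C6 and a single bond to O8, with a formal positive charge on N3 and a formal negative charge on O8. The second molecule on each left-hand side is a cyano compound, its carbon C1 joined to N4 by a triple bond. Each right-hand side is one neutral molecule with a five-membered ring that runs C1, N4, C6, N3, O8. Two bonds form in both reactions: C6-N4 and O8-C1. C6-N3 drops to a single bond, and N4-C1 drops to a double bond. The formal charges on N3 and O8 are gone. The changed group is the substituent on C1, an atom whose bonds change: in the oxazol-2-yl member it is an oxazole ring bound through the carbon between its ring oxygen and ring nitrogen, and in the 3,5-difluorophenyl member a benzene ring bearing two fluorine atoms. On the left-hand side this group stands on the cyano carbon. On the right-hand side the same atom is a ring carbon, and the group stands next to N4 and O8. The two fluorine atoms lie further off, each on a ring carbon separated by one carbon from the carbon bound to C1.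

A difference of 1.0 kcal/mol or less is too close to call; above that, the lower reaction energy is the more negative or less positive one; both reaction energies are defined alike: the difference between the separate, relaxed molecules of the two sides, with the left-hand side subtracted; the structures of reactants and products were optimised once, at B3LYP-D3(BJ)/def2-SVP, and their harmonic frequencies come from that level too; neither the level nor the medium changes: each number is a reaction energy at B3LYP-D3(BJ)/def2-SVP in the gas phase; each free energy is that of ideal gases at 1 atm and 298.15 K; both reactions join two molecules into one; the entropy lost with the free motion of two molecules enters only the free energy, with a plus sign.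

For the reaction energy in electronic energy the calculation returns -28.8 kcal/mol for the oxazol-2-yl member and -30.0 kcal/mol for the 3,5-difluorophenyl member, so that the 3,5-difluorophenyl member lies 1.2 kcal/mol lower.

In free energy the oxazol-2-yl member shows a reaction energy of -12.6 kcal/mol, the 3,5-difluorophenyl member one of -13.9 kcal/mol; the two differ by 1.3 kcal/mol, with the 3,5-difluorophenyl member the lower.

The 3,5-difluorophenyl member's reaction energy less the oxazol-2-yl member's equals the energy of an exchange on paper, in which the 3,5-difluorophenyl member's reaction runs forwards and the oxazol-2-yl member's backwards.

The shifts from electronic energy to free energy are +16.2 kcal/mol (the oxazol-2-yl member) and +16.1 kcal/mol (the 3,5-difluorophenyl member); with its sign, the difference is -1.2 kcal/mol before and -1.3 kcal/mol after the change, 0.1 kcal/mol apart.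

For this class the count runs over 48 pairs, which draw on 43 reactions: a pair's difference changes by a median of 0.4 kcal/mol, against 16.5 kcal/mol for a reaction energy alone, both as sizes; in eight pairs out of ten the change is 0.7 kcal/mol or less; for the 27 pairs that can be ranked in electronic energy, the ranking in free energy is the same in 26, reversed in none and too close to call in 1; that count includes this pair.

If a further pair from the class is to be judged, the difference in free energy can be put equal to the one in electronic energy, a rule that is off by 0.7 kcal/mol or less eight times out of ten; the lower member stays the lower in 26 of 27 pairs that can be ranked; for a single reaction energy the median shift is 16.5 kcal/mol, two times the difference's 0.4 kcal/mol or more; the counts compare one setting with the other and give no verdict on the harmonic treatment.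

The rule, applied to this pair, misses by 0.1 kcal/mol, within the 0.7 kcal/mol allowed; and the 3,5-difluorophenyl member keeps the lower reaction energy from electronic energy to free energy.

How often such an estimate holds was counted on some computed cases of the class; for further cases it may hold less often.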